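`CS/[CH:8]=[CH:6]/[CH:2]=[CH2:9].CN(C)C(=O)[CH:7]=[CH2:4]>>CS[C@@H:8]1[CH:6]=[CH:2][CH2:9][CH2:4][C@H:7]1C(=O)N(C)C`

`N#C/[CH:8]=[CH:6]/[CH:2]=[CH2:9].CN(C)C(=O)[CH:7]=[CH2:4]>>CN(C)C(=O)[C@H:7]1[C@H:8](C#N)[CH:6]=[CH:2][CH2:9][CH2:4]1`

The two reactions shown share their class: either one, taken from left to right as drawn, is a Diels-Alder reaction.

The single change: the methylthio member has a methylthio group on C8, and the cyano member has a cyano group there. Each left-hand side holds two separate molecules. One is an open chain of four carbons in the order C8, C6, C2, C9, with double bonds between C8 and C6 and between C2 and C9; C9 is a bare methylene end. The other has a double bond between C7 and C4, with a dimethylamide group on C7 and a methylene end at C4. Each right-hand side is one molecule, with a ring of six carbons running C8, C6, C2, C9, C4, C7 and back to C8. Two new bonds stand there in both members: C9-C4 forms and C8-C7 forms. C6-C8 drops to a single bond, C9-C2 drops to a single bond, and C4-C7 drops to a single bond. C2-C6 rises to a double bond, the only double bond left in the ring. On the left-hand side, the changed group sits directly on C8, an atom whose bonds change. On the right-hand side it is still on C8, now a ring carbon bonded to C7, and C7 carries the dimethylamide group.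

Structures are not part of the comparison: reactants and products are those optimised at B3LYP-D3(BJ)/def2-SVP for both levels; lower means further towards the negative; at 1.0 kcal/mol or less apart, two reaction energies are too close to call; only the level changes; the reaction energies stay electronic and in the gas phase; right-hand side less left-hand side, taken between the separate, relaxed molecules of the two sides: that is either member's reaction energy.

For the reaction energy at B3LYP-D3(BJ)/def2-SVP the calculation returns -46.0 kcal/mol for the methylthio member and -43.2 kcal/mol for the cyano member, so that the methylthio member lies 2.8 kcal/mol lower.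

The methylthio member has a reaction energy of -37.4 kcal/mol at B3LYP-D3(BJ)/def2-TZVP, the cyano member one of -36.0 kcal/mol; the methylthio member's reaction energy is the lower of the two, by 1.4 kcal/mol.

On paper, the cyano member's reaction forwards and the methylthio member's backwards add up to an exchange, whose energy is the cyano member's reaction energy less the methylthio member's.

Between B3LYP-D3(BJ)/def2-SVP and B3LYP-D3(BJ)/def2-TZVP the shifts in reaction energy are +8.6 kcal/mol for the methylthio member, +7.2 kcal/mol for the cyano member; that takes the difference from +2.8 kcal/mol to +1.4 kcal/mol: a change of 1.4 kcal/mol.

Within the class (3,580 counted pairs from 3,825 reactions), the median sizes are 7.7 kcal/mol for the shift of a reaction energy and 0.4 kcal/mol for the change of a difference; in eight pairs out of ten the change stays at 0.9 kcal/mol or less; 2,304 pairs can be ranked at B3LYP-D3(BJ)/def2-SVP, and at B3LYP-D3(BJ)/def2-TZVP the ranking is unchanged in 2,049, reversed in 27 and lost, as too close, in 228; this pair was itself counted.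

On a further pair from this class, no correction is applied: the difference at B3LYP-D3(BJ)/def2-SVP is taken over at B3LYP-D3(BJ)/def2-TZVP, and eight times out of ten that misses by 0.9 kcal/mol or less; the lower member stays the lower in 2,049 of 2,304 pairs that can be ranked; one reaction energy alone shifts by 7.7 kcal/mol in the median, at least double the 0.4 kcal/mol of a difference; what is measured is the change of level, not the error of either level.

The rule, applied to this pair, misses by 1.4 kcal/mol, outside the 0.9 kcal/mol allowed; at B3LYP-D3(BJ)/def2-SVP as at B3LYP-D3(BJ)/def2-TZVP, the lower reaction energy belongs to the methylthio member.

How often such an estimate holds was counted on some computed cases of the class; for further cases it may hold less often.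

With the geometries unchanged, a better level, ωB97M-V/def2-TZVP, gives reaction energies of -47.0 kcal/mol for the methylthio member and -46.0 kcal/mol for the cyano member.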